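The forecaster reasoned from one drawing: `C[C:6](C)([C:3]#[N:9])[Si:5](C)(C)C>>C[C:6](C)=[C:3]=[N:9][Si:5](C)(C)C`.

The step drawn here, read from left to right, is a 1,3 shift of silicon from carbon to nitrogen in alpha-silyl nitriles.

In the drawing, Si5 carries three methyl groups and sits on C6, which carries two methyl groups and the cyano group. C3 is the carbon of that cyano group and N9 its nitrogen. The Si5-C6 bond breaks and the Si5-N9 bond forms. C6-C3 rises to a double bond, and C3-N9 drops from a triple to a double bond.

How high should the barrier be? The forecaster pictured silicon bridging from C6 to N9 in one cyclic transition state. It reasoned that silicon would tolerate such a hypervalent bridge, and it expected that tolerance to keep the barrier down. The two methyl groups on C6 should help as well by stabilising the new C6-C3 double bond. The forecaster judged nitrogen a weaker donor toward silicon than oxygen would be. It expected only a partial Si5-N9 interaction at the transition state, and it thought that a ring spanning a linear nitrile would hold the barrier up. A single figure for the climb should come from weighing these effects.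

Where on the path should the transition state lie? The forecaster assumed that the strong silicon-nitrogen bond and the alkylated product would roughly balance the lost silicon-carbon bond and the lost nitrile. It concluded that the transition state should be central. At that point Si5-C6 should be stretched well beyond its normal length, with Si5-N9 still long but clearly engaged. The forecaster guessed one distance for each of these bonds.

How high is the barrier in the calculation? Unless the sentence names something else, read every energy as enthalpy at ωB97X-D/def2-SVP on geometries from B3LYP-D3(BJ)/def2-SVP in the gas phase and every barrier as measured from the minimum at the reactant end of the path. In the calculation, level after level on the same structures (the saddle point and the minima on both sides, from B3LYP-D3(BJ)/def2-SVP), the barrier in enthalpy above the minimum at the reactant end of the path in the gas phase reads 50.1 kcal/mol at B3LYP-D3(BJ)/def2-SVP, 50.8 kcal/mol at M06-2X/6-31G(d), 48.6 kcal/mol at M06-2X/def2-TZVP, 49.9 kcal/mol at ωB97M-V/def2-TZVP and 53.3 kcal/mol at ωB97X-D/def2-SVP. The blind forecast of 33.0 kcal/mol for the barrier in enthalpy above the minimum at the reactant end of the path at ωB97X-D/def2-SVP//B3LYP-D3(BJ)/def2-SVP in the gas phase lies 20.3 kcal/mol under the calculated value.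

And how do the two ends of the path compare? For the step as a whole, the calculation arrives at a reaction energy that comes to 7.7 kcal/mol between the minima at the two ends of the path, in enthalpy at ωB97X-D/def2-SVP//B3LYP-D3(BJ)/def2-SVP in the gas phase. At this level the step is more uphill than the rough balance that the forecaster assumed.

What kind of point is the top of the path? The structure there has a single imaginary frequency of 348i cm-1. Of the stretching of the two forming and breaking bonds in the imaginary mode, Si5-N9 makes up 60%.

How far have the bonds come at that point? By bond order is meant the Wiberg bond order in the IAO basis, by charge the IAO charge, at B3LYP-D3(BJ)/def2-SVP. The saddle point carries an Si5-N9 bond order of 0.23 at the transition state and an Si5-C6 bond order of 0.19. Beside them stand a C6-C3 bond order of 1.33 and a C3-N9 bond order of 2.26. Si5-N9 has made 26% of its change in bond order, while Si5-C6 has made 78% of its change in bond order. The two forming and breaking bonds have made 52% of their change in bond order on average. The blind forecast that the transition state would be central holds: this is a central transition state. Along the path the bonds change in one stage, and along the path Si5-C6 changes before Si5-N9. At the transition state, Si5-N9 is less advanced than Si5-C6.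

What happens to the charges on the way there? The structure starts out with 1.11 e on Si5 at the reactant end of the path and -0.26 e on N9. The saddle point then has 1.26 e on Si5 at the transition state and -0.40 e on N9.

What are the distances? The bond that breaks starts with Si5-C6 measuring 1.95 Å at the reactant end of the path and reaches Si5-C6 measuring 2.56 Å at the transition state. The forecast of 2.35 Å for Si5-C6 is 0.21 Å shorter than the calculated value. The bond that forms stands at Si5-N9 measuring 2.21 Å and ends with Si5-N9 measuring 1.78 Å at the product end of the path. The blind forecast of 2.10 Å for Si5-N9 at the transition state is 0.11 Å shorter than the calculated value and counts as a hit.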